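A phenylsulfonyl group and a methyl group sit on the reacting atoms of the reaction as drawn: `O=S(=O)(c1ccccc1)[CH:8]=[N+:4]=[N-:7].C[C:1]#[CH:3]>>C[C:1]1=[CH:3][C@@H:8](S(=O)(=O)c2ccccc2)[N:4]=[N:7]1`. As drawn, from left to right, this step is a 1,3-dipolar cycloaddition of a diazo compound to an alkyne.

The diazo compound `O=S(=O)(c1ccccc1)[CH:8]=[N+:4]=[N-:7]` is phenylsulfonyl diazomethane. Its carbon C8 carries one hydrogen and the sulfur of the sulfonyl group, and that sulfur bears two oxo oxygens and a phenyl ring. C8 is double-bonded to N4, which carries a formal positive charge, and N4 is double-bonded to the terminal N7, which carries a formal negative charge. The alkyne `C[C:1]#[CH:3]` is propyne. The two ends of its triple bond C1-C3 differ: C1 carries the methyl group and C3 carries one hydrogen.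

Two bonds form in this step, C8-C3 and N7-C1. The labels fix the pairing: the carbon with the sulfonyl group joins the hydrogen-bearing alkyne carbon, and the terminal nitrogen joins the methyl-bearing alkyne carbon. C8-N4 drops to a single bond. C3-C1 drops to a double bond. Nothing leaves either molecule. At the saddle point the reacting atoms C8, N4, N7, C1 and C3 form a ring of five atoms.

In the product `C[C:1]1=[CH:3][C@@H:8](S(=O)(=O)c2ccccc2)[N:4]=[N:7]1`, the new bonds C8-C3 and N7-C1 close a five-membered ring that carries no formal charges. C8 now bears its hydrogen, the sulfonyl group, C3 and N4, and it is drawn as a stereocentre. C1 now bears the methyl group and N7, and C3 keeps its hydrogen.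

Electronic energies in the gas phase, barriers from the separated molecules; both levels on geometries from B3LYP-D3(BJ)/def2-SVP. Between B3LYP-D3(BJ)/def2-SVP and ωB97M-V/def2-TZVP this step's barrier moves by +6.1 kcal/mol: from 12.3 kcal/mol to 18.4 kcal/mol. In its class, 226 steps computed alike, the same change comes to +3.7 kcal/mol in the median and to between +2.8 kcal/mol and +6.4 kcal/mol in eight of ten: this step lies inside that span. In eight of ten or more of these steps the class's median, added to the barrier at B3LYP-D3(BJ)/def2-SVP, gave the barrier at ωB97M-V/def2-TZVP to within 2.7 kcal/mol: on a next step of the class computed alike allow for that much. For this step too the sum came within the allowance: 16.0 kcal/mol, 2.4 kcal/mol from its barrier at ωB97M-V/def2-TZVP.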